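`CO[B:3](OC)[CH2:8][C:1]#[C:5]C(F)F.FC(F)[CH:9]=[O:2]`

The ring to watch holds six atoms, B3, C8, C1, C5, C9 and O2, and the step as drawn is `CO[B:3](OC)[CH2:8][C:1]#[C:5]C(F)F.FC(F)[CH:9]=[O:2]>>CO[B:3](OC)[O:2][C@@H:9](C(F)F)[C:5](C(F)F)=[C:1]=[CH2:8]`. The step drawn here, read from left to right, is a propargylboration of an aldehyde, in which the far end of the triple bond takes the carbonyl carbon over a ring of six. Partner A is `CO[B:3]([CH2:8][C:1]#[C:5]C(F)F)OC`, which bears C1, B3, C5 and C8, and partner B is `[O:2]=[CH:9]C(F)F`, which bears O2 and C9.

What does the drawing itself demand? B3 carries two methoxy groups and is bonded to C8, C5 carries a difluoromethyl group, and C9, the carbonyl carbon, carries another difluoromethyl group and a hydrogen. Two bonds form, C5-C9 and B3-O2, and one breaks, C8-B3. Alongside them, O2-C9 drops to a single bond, C1-C8 rises to a double bond, and C5-C1, triple on the left, is double on the right. The drawing gives no timing. Do the three bonds change in concert, or does one run ahead? Which partner gives up electrons? How high is the climb, and where does it end?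

Start with the geometry, taking nothing on trust. The optimised structure of the saddle point has C5-C9 at 2.49 Å and B3-O2 at 1.59 Å and C8-B3 at 1.74 Å at the transition state. A length alone proves little, and a yardstick is needed. For the breaking bond it is C8-B3 measuring 1.60 Å at the reactant end of the path, and for the new bonds it is C5-C9 measuring 1.53 Å at the product end of the path and B3-O2 measuring 1.37 Å.

By bond order is meant the Wiberg bond order in the IAO basis, by charge the IAO charge, at B3LYP-D3(BJ)/def2-SVP. With that settled, how far has each bond come? B3-O2 has covered 58% of the way to its product bond order at the transition state, C8-B3 has covered 26% of the way to its product bond order, and C5-C9 has covered 17% of the way to its product bond order. Which bond is out in front? B3-O2 is further along than C5-C9 at the transition state, and B3-O2 is further along than C8-B3 at the transition state. And where does the saddle point lie as a whole? The three forming and breaking bonds have made 34% of their change in bond order on average at the transition state, and the saddle point is early.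

What moves as the structure crosses the saddle point? It has a single imaginary frequency of 149i cm-1, and C5-C9 makes up 82% of the stretching of the three forming and breaking bonds in the imaginary mode.

Now the electrons, for which there are two witnesses. The orbitals are the one: the gap from the HOMO of partner B to the LUMO of partner A at B3LYP-D3(BJ)/def2-SVP, 8.4 eV, is larger than the gap from the HOMO of partner A to the LUMO of partner B at B3LYP-D3(BJ)/def2-SVP, 5.3 eV. The charges are the other, and partner B has given up 0.14 e of charge at the transition state. Atom by atom, O2 carries -0.35 e on O2 at the reactant end of the path and -0.27 e on O2 at the transition state.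

That leaves the cost. Unless something else is named, an energy here is an electronic energy at ωB97M-V/def2-TZVP on geometries from B3LYP-D3(BJ)/def2-SVP in the gas phase and a barrier is counted from the complex of the two partners. For the climb, the calculation gives a barrier that comes to 14.5 kcal/mol in electronic energy above the complex of the two partners at ωB97M-V/def2-TZVP//B3LYP-D3(BJ)/def2-SVP in the gas phase. And where does the step end? The path closes with a reaction energy of -42.9 kcal/mol in electronic energy between the minima at the two ends of the path at ωB97M-V/def2-TZVP//B3LYP-D3(BJ)/def2-SVP in the gas phase.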